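`COC(=O)[C:5]1=[C:1](OC(C)=O)[CH2:7][C:9](=O)[O:6][CH2:2]1`

A: Read the ring as drawn. C5 carries the methyl ester group and C1 carries the acetoxy group, and these two carbons share the ring double bond. Beside them, C7 is a methylene between C1 and the ring carbonyl carbon C9, and C2 is a methylene between C5 and the ring oxygen O6. That makes six ring atoms.

B: And the step?

A: Drawn out, it is `COC(=O)[C:5]1=[C:1](OC(C)=O)[CH2:7][C:9](=O)[O:6][CH2:2]1>>COC(=O)[C:5]([C:1](OC(C)=O)=[CH2:7])=[CH2:2].O=[C:9]=[O:6]`.

A: As drawn, from left to right, this step is a retro-hetero-Diels-Alder loss of carbon dioxide from a 3,6-dihydro-2-pyranone to a diene.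

B: Which bonds have to change?

A: C7-C9 breaks and C2-O6 breaks. C7-C1 rises to a double bond, and C5-C2 rises to a double bond. C1-C5 drops to a single bond, and O6-C9 rises to a double bond.

B: What is left of the ring?

A: An open chain of four carbons, with a methylene end on C1 and another on C5. C5 keeps its ester group and C1 keeps its acetoxy group. O6 and C9 leave as carbon dioxide.

B: Where was the saddle point located?

A: The saddle point and the minima on both sides were optimised at B3LYP-D3(BJ)/def2-SVP. Every other level here is a single point on those geometries.

B: Then two things are open. What does each other level do to the barrier, and how high is the barrier at each level?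

A: For the energies, what follows is electronic energy at B3LYP-D3(BJ)/def2-SVP in the gas phase wherever nothing else is named, with each barrier counted from the reactant at its lowest located minimum.

B: Shifts come next, one level at a time.

A: In electronic energy in the gas phase, the change from B3LYP-D3(BJ)/def2-SVP to B3LYP/def2-SVP//B3LYP-D3(BJ)/def2-SVP raises the barrier, counted from the reactant at its lowest located minimum, by 1.5 kcal/mol.

B: The next level?

A: In electronic energy in the gas phase, the change from B3LYP-D3(BJ)/def2-SVP to M06-2X/6-311+G(d,p)//B3LYP-D3(BJ)/def2-SVP raises the barrier, counted from the reactant at its lowest located minimum, by 5.4 kcal/mol.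

B: And with the other basis set?

A: In electronic energy in the gas phase, the change from B3LYP-D3(BJ)/def2-SVP to M06-2X/def2-TZVP//B3LYP-D3(BJ)/def2-SVP raises the barrier, counted from the reactant at its lowest located minimum, by 6.2 kcal/mol.

B: Two levels remain.

A: In electronic energy in the gas phase, the change from B3LYP-D3(BJ)/def2-SVP to PBE0-D3(BJ)/def2-SVP//B3LYP-D3(BJ)/def2-SVP raises the barrier, counted from the reactant at its lowest located minimum, by 5.5 kcal/mol. Next, in electronic energy in the gas phase, the change from B3LYP-D3(BJ)/def2-SVP to PBE0-D3(BJ)/def2-TZVP//B3LYP-D3(BJ)/def2-SVP raises the barrier, counted from the reactant at its lowest located minimum, by 3.1 kcal/mol.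

B: What are the barriers themselves, in that same order?

A: Across these levels, the barrier in electronic energy above the reactant at its lowest located minimum in the gas phase, always with the saddle point and the minima on both sides as optimised at B3LYP-D3(BJ)/def2-SVP, comes to 39.4 kcal/mol at B3LYP-D3(BJ)/def2-SVP, 40.9 kcal/mol at B3LYP/def2-SVP, 44.8 kcal/mol at M06-2X/6-311+G(d,p), 45.6 kcal/mol at M06-2X/def2-TZVP, 44.9 kcal/mol at PBE0-D3(BJ)/def2-SVP and 42.5 kcal/mol at PBE0-D3(BJ)/def2-TZVP.

B: Now the two sides of the step. What separates the ring from the diene and carbon dioxide, level by level?

A: The step carries a reaction energy in electronic energy between the separate, relaxed molecules of the two sides at B3LYP-D3(BJ)/def2-SVP in the gas phase that comes to 6.7 kcal/mol. The next level in line gives a reaction energy in electronic energy between the separate, relaxed molecules of the two sides at B3LYP/def2-SVP//B3LYP-D3(BJ)/def2-SVP in the gas phase that comes to 2.7 kcal/mol. Then comes a reaction energy in electronic energy between the separate, relaxed molecules of the two sides at M06-2X/6-311+G(d,p)//B3LYP-D3(BJ)/def2-SVP in the gas phase that comes to 5.0 kcal/mol, and beside it stands a reaction energy in electronic energy between the separate, relaxed molecules of the two sides at M06-2X/def2-TZVP//B3LYP-D3(BJ)/def2-SVP in the gas phase that comes to 4.7 kcal/mol. The order closes with a reaction energy in electronic energy between the separate, relaxed molecules of the two sides at PBE0-D3(BJ)/def2-SVP//B3LYP-D3(BJ)/def2-SVP in the gas phase that comes to 13.8 kcal/mol and a reaction energy in electronic energy between the separate, relaxed molecules of the two sides at PBE0-D3(BJ)/def2-TZVP//B3LYP-D3(BJ)/def2-SVP in the gas phase that comes to 8.8 kcal/mol.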